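Let us put the two structures on the board and begin where the forecaster began. On seeing them, the forecaster thought of a formyl carbon-hydrogen bond being added across a carbon-carbon double bond through a small ring. The forecaster reasoned that a closed step of this kind should cost a great deal of energy. It reasoned that the dimethylamino group would push electron density onto the terminal carbon of the double bond, and that the carbonyl carbon would be the electrophilic end. The forecaster expected the carbon-carbon bond to go ahead of the hydrogen transfer, and it expected the hydrogen to be drawn across as a hydride by positive charge building next to nitrogen. Without a medium to support separated charges, the forecaster thought that everything would stay within one lopsided saddle point. For the geometry, the forecaster pictured a new carbon-carbon contact still clearly stretched beyond a single bond, and it pictured the formyl bond to hydrogen as moderately lengthened. The forecaster argued that the polarisation should bring the barrier down from what an unpolarised ring of this kind would cost. The forecaster judged that the ring constraint would keep the saddle point from lying toward the reactant side, and it guessed a central one.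

Now we name things properly. In our notation, partner A is `C[CH:3]=O`, which bears C3 and H3, and partner B is `[CH2:2]=[CH:7]N(C)C`, which bears C2 and C7. The whole change reads `C[CH:3]=O.CN(C)[CH:7]=[CH2:2]>>CN(C)[CH2:7][CH2:2][C:3](C)=O`. From the drawing alone we see what has to happen. C2-C3 forms and C7-H3 forms. C3-H3 breaks. At the transition state the reacting atoms C3, H3, C7 and C2 make a ring of four atoms.

We turn to the optimised saddle point and ask where the carbon-carbon contact stands. The calculation puts C2-C3 at 1.59 Å at the transition state, and we can set that beside C2-C3 at 1.52 Å at the product end of the path. On this distance, the blind forecast of 2.05 Å for C2-C3 at the transition state came out 0.46 Å too long.

Next we look at the hydrogen that has to travel. In the optimised structure we find C3-H3 at 1.32 Å, against C3-H3 at 1.12 Å at the reactant end of the path. The blind forecast of 1.35 Å for C3-H3 at the transition state came out 0.03 Å too long, which counts as a hit. On the other side of the hydrogen, the saddle point shows C7-H3 at 1.74 Å.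

What moves at the top of the path? The structure has a single imaginary frequency of 882i cm-1. Within that mode, of the stretching of the three forming and breaking bonds in the imaginary mode, C7-H3 makes up 58%, and of the stretching of the three forming and breaking bonds in the imaginary mode, C3-H3 makes up 41%.

How high does this sit? A word on bookkeeping before we write an energy on the board: barriers are counted from the separated molecules; unless something else is named they are given in electronic energy, in the gas phase, at ωB97M-V/def2-TZVP//B3LYP-D3(BJ)/def2-SVP. We split the cost between the two molecules, and the 41.8 kcal/mol of electronic energy to distort partner A, the 20.1 kcal/mol of electronic energy to distort partner B and the electronic interaction energy of -26.5 kcal/mol between them add up to the barrier of 35.4 kcal/mol in electronic energy above the separated molecules at B3LYP-D3(BJ)/def2-SVP in the gas phase. Next on the board we write a 39.1 kcal/mol barrier in electronic energy above the separated molecules at M06-2X/def2-TZVP//B3LYP-D3(BJ)/def2-SVP in the gas phase. Below it we write a 38.8 kcal/mol barrier in electronic energy above the separated molecules at ωB97M-V/def2-TZVP//B3LYP-D3(BJ)/def2-SVP in the gas phase. For the height, then, the blind forecast of 38.0 kcal/mol for the barrier in electronic energy above the separated molecules at ωB97M-V/def2-TZVP//B3LYP-D3(BJ)/def2-SVP in the gas phase came out 0.8 kcal/mol too low, which counts as a hit.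

That leaves the question of where along the change the saddle point lies. For this we need bond orders, and the bond orders are of Wiberg's kind, in the IAO basis and the charges are IAO charges, at B3LYP-D3(BJ)/def2-SVP. Going bond by bond, C2-C3 has covered 88% of the way to its product bond order at the transition state, while C3-H3 has covered 36% of the way to its product bond order. For the hydrogen's new bond, C7-H3 has covered 26% of the way to its product bond order. Across the ring, on average the three forming and breaking bonds stand at 50% of their change in bond order. Regarding the position of the saddle point, the blind forecast that the transition state would be central holds: this is a central transition state.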